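I start from the step as drawn: `Cl[c:5]1o[cH:6][cH:3][cH:7]1.COC(OC)[CH:1]=[O:4]>>COC(OC)[C@H:1]1[C@@H:6]2O[C@@:5](Cl)([CH:7]=[CH:3]2)[O:4]1`.

The forecaster reasoned at once that the ring would have to give up its special stabilization. As drawn, from left to right, this step is a hetero-Diels-Alder reaction of a diene with a heterodienophile. Partner A is `Cl[c:5]1[cH:7][cH:3][cH:6]o1`, which bears C3, C5, C6 and C7, and partner B is `COC([CH:1]=[O:4])OC`, which bears C1 and O4.

I read the structures now and commit to what they show. Partner A is a five-membered ring with one oxygen in it. C5 and C6 flank that oxygen. C5 carries the chlorine. C3 and C7 are the two inner carbons of the diene. Partner B has a carbonyl, with C1 double-bonded to O4. C1 also carries the dimethoxymethyl group.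

Next I count what changes as drawn. Two bonds form: C6-C1 and C5-O4. C1 ends up on C6, and O4 ends up on C5. The ring oxygen stays bonded to both C5 and C6. C3-C7 rises to a double bond. C6-C3 drops to a single bond, and so does C7-C5. C1-O4 drops to a single bond. The chlorine stays on C5.

Now back to the forecaster. It reasoned that a carbonyl would be a weak two-atom partner for the ring. It thought the dimethoxymethyl group would make C1 more electrophilic and lower the barrier only modestly. The forecaster concluded that the two costs would push the barrier up. It reasoned that C1 would be the electrophilic site and that C6 would be the most nucleophilic ring position. The forecaster expected C6-C1 to be a well-formed bond at the saddle point. It judged that C5-O4 would be much less formed and considerably longer. The forecaster reasoned that the ring would lose much of its stabilization before the saddle point. It expected one bond to stay far from formed, and it concluded that the transition state would be central rather than late.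

I turn to the calculation and take one question at a time. How close are the new partners at the saddle point? This saddle point is endo, and its reacting atoms form a ring of six atoms. The optimised structure has C6-C1 at 1.83 Å at the transition state. The forecast of 2.05 Å for C6-C1 proved 0.22 Å too long. Then I read the other new bond: the calculation has C5-O4 at 2.06 Å. On the oxygen side, the forecast of 2.45 Å for C5-O4 proved 0.39 Å too long. For scale, the path ends with C6-C1 at 1.57 Å at the product end of the path and C5-O4 at 1.44 Å.

Distances alone leave me short of an answer, so I want bond orders. The bond orders are of Wiberg's kind, in the IAO basis and the charges are IAO charges, at B3LYP-D3(BJ)/def2-SVP. The two forming bonds show a bond order of 0.60 for C6-C1 at the transition state and a bond order of 0.32 for C5-O4. The ring bonds show a bond order of 1.61 for C3-C7, a bond order of 1.19 for C6-C3 and a bond order of 1.22 for C7-C5. The carbonyl shows a bond order of 1.35 for C1-O4.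

How much of the journey is that? I take the forming bonds one at a time. C6-C1 has covered 64% of the way to its product bond order. C5-O4 has covered 35% of the way to its product bond order. Then I put the pair side by side. At the transition state, C6-C1 is further along than C5-O4, and the two forming bonds have made 49% of their change in bond order on average at the transition state. Along the path the bonds change in one stage. As for the look of the transition state, the blind forecast that the transition state would be central holds: this is a central transition state.

Now the charges, each beside its own start. At the carbonyl oxygen I read O4 with a charge of -0.36 e at the reactant end of the path and then O4 with a charge of -0.50 e at the transition state. The carbonyl carbon gives C1 with a charge of 0.24 e at the reactant end of the path and then C1 with a charge of 0.12 e at the transition state. On the ring, I find C5 with a charge of 0.14 e at the reactant end of the path and then C5 with a charge of 0.27 e at the transition state. Its partner atom has C6 with a charge of 0.00 e at the reactant end of the path and then C6 with a charge of 0.04 e at the transition state.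

I move on to the frontier orbitals. The ring molecule has the HOMO of partner A at -6.3 eV at B3LYP-D3(BJ)/def2-SVP and the LUMO of partner A at -0.1 eV at B3LYP-D3(BJ)/def2-SVP. The carbonyl molecule has the HOMO of partner B at -7.0 eV at B3LYP-D3(BJ)/def2-SVP and the LUMO of partner B at -1.2 eV at B3LYP-D3(BJ)/def2-SVP. The gap from the HOMO of partner B to the LUMO of partner A at B3LYP-D3(BJ)/def2-SVP, 6.9 eV, is larger than the gap from the HOMO of partner A to the LUMO of partner B at B3LYP-D3(BJ)/def2-SVP, 5.1 eV.

Only the energies remain, and I fix their convention here. Unless something else is named, barriers are counted from the separated molecules and given in electronic energy, in the gas phase, at ωB97M-V/def2-TZVP//B3LYP-D3(BJ)/def2-SVP. The balance of the whole step is a -4.7 kcal/mol reaction energy between the separate, relaxed molecules of the two sides, in electronic energy at ωB97M-V/def2-TZVP//B3LYP-D3(BJ)/def2-SVP in the gas phase. The remaining question is how high the saddle point stands. On the geometries optimised at B3LYP-D3(BJ)/def2-SVP, the saddle point's and those of the minima on both sides, the barrier in electronic energy above the separated molecules in the gas phase comes to 18.0 kcal/mol at B3LYP-D3(BJ)/def2-SVP, 17.0 kcal/mol at B3LYP-D3(BJ)/6-31G(d), 19.8 kcal/mol at M06-2X/6-311+G(d,p), 14.5 kcal/mol at PBE0-D3(BJ)/def2-SVP and 19.6 kcal/mol at ωB97M-V/def2-TZVP. The blind forecast of 30.0 kcal/mol for the barrier in electronic energy above the separated molecules at ωB97M-V/def2-TZVP//B3LYP-D3(BJ)/def2-SVP in the gas phase proved 10.4 kcal/mol too high.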